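Which ring of atoms carries the bond changes in `C[C@@:6](O)([O:9]O)[CH:3](O)[OH:7]>>C[C:6](O)([OH:7])[C@H:3](O)[O:9]O`?

In this step, as in every member of its class, two carbon-oxygen bonds form and two carbon-oxygen bonds break; the members are steps that start from one molecule, all from two public data sets and recomputed here. Membership goes by the changing bonds and by which of them share an atom, not by what else the molecule bears; the largest member has 9 non-hydrogen atoms.

At the saddle point the reacting atoms form a ring of four, which runs C6, O9, C3, O7 and back to C6.

What does the reactant bring to that ring? It is a neutral open chain of three carbons, with a methyl group at one end, C6 in the middle and C3 at the other end. C6 bears the methyl group, a hydroxyl group and a hydroperoxy group. O9 is the oxygen of that group bonded to carbon, and its outer oxygen bears hydrogen. C3 bears one hydrogen and two hydroxyl groups, and O7 is the oxygen of one of them. As drawn, C6 is a stereocentre and C3 is none.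

Which bonds change between these labelled atoms? At C6, C6-O9 breaks and C6-O7 forms. At C3, C3-O7 breaks and C3-O9 forms.

What is new in the product? C6 now bears two hydroxyl groups, one of them through O7, and is no stereocentre. C3 now bears the hydroperoxy group through O9, beside its remaining hydroxyl group and its hydrogen, and is the stereocentre as drawn.

Both barriers count from the minimum at the reactant end of the path, at B3LYP-D3(BJ)/def2-SVP, with geometries and harmonic frequencies of that level, as an ideal gas at 298.15 K and 1 atm; in this class one molecule passes through the saddle point. Three terms lead from the electronic barrier to the free energy of activation: zero-point energy, thermal enthalpy, and minus the temperature times the entropy, each as a change. -3.9 kcal/mol: that is the correction of this step, whose barrier is 69.2 kcal/mol in electronic energy and 65.3 kcal/mol in free energy. By itself the entropy term is -0.5 kcal/mol: on one molecule's way to the saddle point, translation and nearly all rotation stay as they were.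

127 steps of the class are counted: their median correction is -3.5 kcal/mol, and four of five run from -4.9 kcal/mol to -2.6 kcal/mol; this step's correction lies inside that range. With 3.5 kcal/mol taken off, the electronic barrier met the barrier in free energy within 1.4 kcal/mol in at least four of five counted steps; the same serves for a further step of the class. Here: 65.7 kcal/mol with the median correction, 65.3 kcal/mol by the calculation: 0.4 kcal/mol apart, inside the margin.

How often such an estimate holds was counted on some computed cases of the class; for further cases it may hold less often.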